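`[H]/N=[CH:5]/[O:9][CH:8](N)[OH:2]`

An imine group and a carbon bearing both an amino group and a hydroxyl group flank the oxygen O9 in the reactant of `[H]/N=[CH:5]/[O:9][CH:8](N)[OH:2]>>N[CH:8]=[O:9].[H]/N=[CH:5]/[OH:2]`. The steps of its class are taken from two public data sets and computed anew: those in which the same pattern of bonds between the same elements forms, breaks and changes in order. C5 is the imine carbon: it bears one hydrogen, is doubly bonded to a nitrogen that carries a hydrogen of its own, and is singly bonded to O9. C8 bears one hydrogen, the amino group, the hydroxyl oxygen O2 and the bridging oxygen O9, four single bonds in all. As drawn, O2 stands three bonds from C5, along the path through C8 and O9. The step splits this one molecule into two. The C5-O9 bond breaks and the C8-O2 bond breaks, while the C5-O2 bond forms, so the hydroxyl oxygen passes from C8 to C5 and keeps its hydrogen. The C8-O9 bond rises to a double bond. The imine nitrogen and the amino group stay on their carbons, and the drawn structures show every hydrogen on the atom that held it in the reactant. At the saddle point the reacting atoms C5, O9, C8 and O2 form a ring of four atoms. New in the products are a carbonyl group at C8, which still bears its hydrogen and the amino group in formamide, `NC=O`, and a hydroxyl group at C5, which still bears its hydrogen and the imine nitrogen in formimidic acid, `[H]/N=C/O`. Both barriers are electronic energies in the gas phase, counted from the minimum at the reactant end of the path, on geometries from B3LYP-D3(BJ)/def2-SVP. The barrier of this step: 63.2 kcal/mol at M06-2X/def2-TZVP; 60.1 kcal/mol at ωB97M-V/def2-TZVP; the move, -3.1 kcal/mol. Of its class 112 steps are computed alike: for them that move has a median of -3.6 kcal/mol, and eight of ten lie between -5.0 kcal/mol and -2.8 kcal/mol: this step lies inside that span. For a next step of this class computed alike: add the class's median to the barrier at M06-2X/def2-TZVP and allow for 1.4 kcal/mol: in eight of ten or more of these steps the sum lay that near the barrier at ωB97M-V/def2-TZVP. For this step too the sum came within the allowance: 59.6 kcal/mol, 0.5 kcal/mol from its barrier at ωB97M-V/def2-TZVP; taken as it is, the barrier at M06-2X/def2-TZVP misses that at ωB97M-V/def2-TZVP by 3.1 kcal/mol; this step is one of the 112 steps counted.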